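Two bonds have to be made in the reaction `CC(C)(C)[N+:6](=[CH2:4])[O-:7].N#CC[CH:8]=[CH2:9]>>CC(C)(C)[N:6]1[CH2:4][C@H:8](CC#N)[CH2:9][O:7]1`: C4-C8 and O7-C9. You will find no bond in the drawing that has to be broken outright, yet two double bonds go: C4-N6 drops to a single bond, and C8-C9 drops to a single bond.

As drawn, from left to right, this step is a 1,3-dipolar cycloaddition of a nitrone to an alkene.

Now read the structures one at a time, as you would on the board. One partner is `[CH2:4]=[N+:6]([O-:7])C(C)(C)C`. In it, N6 carries the tert-butyl group and a formal positive charge, and it is bonded to C4, a methylene end, and to O7, which carries a formal negative charge. The other partner is `[CH2:9]=[CH:8]CC#N`. Its double bond joins C8 to C9: C9 is the terminal methylene end, and C8 carries the cyanomethyl group. The product is `CC(C)(C)[N:6]1[CH2:4][C@H:8](CC#N)[CH2:9][O:7]1`. Trace the ring in it with your finger: from N6 to C4, from C4 to C8, from C8 to C9, from C9 to O7, and from O7 back to N6. The formal charges on N6 and O7 are gone in that drawing, the cyanomethyl group stands on C8, now a ring carbon, and the tert-butyl group stays on N6.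

Now we walk along the path from the reactant end, and for that you need two conventions. What follows is electronic energy at B3LYP-D3(BJ)/def2-SVP in the gas phase, with each barrier counted from the complex of the two partners, wherever nothing else is named. Bond orders are Wiberg bond orders in the IAO basis.

Keep your eye on the pair C4-C8 and O7-C9. 1% into the stretch of the path in which the bonds change, the electronic energy at B3LYP-D3(BJ)/def2-SVP in the gas phase stands at 4.3 kcal/mol above the complex of the two partners; C4-C8 is 2.75 Å long (bond order 0.06), O7-C9 is 2.48 Å long (0.08).

Where does the transition state lie? The transition state comes at 52% of the stretch of the path in which the bonds change. How high does it stand? The calculation gives a 16.1 kcal/mol barrier above the complex of the two partners, in electronic energy at B3LYP-D3(BJ)/def2-SVP in the gas phase. Beside it stands a 19.5 kcal/mol barrier above the complex of the two partners, in electronic energy at ωB97M-V/def2-TZVP//B3LYP-D3(BJ)/def2-SVP in the gas phase. The path has a single stage.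

How far have the two forming bonds come at the transition state? At the transition state the two forming bonds stand, on average, at 43% of their change in bond order; under 40% counts as early and over 60% as late, so it is central; the per cent of the stretch measures something else, the place on the way.

Return now to the atoms C4, C8, O7 and C9. 97% into the stretch of the path in which the bonds change, the electronic energy at B3LYP-D3(BJ)/def2-SVP in the gas phase stands at 11.1 kcal/mol below the complex of the two partners; C4-C8 is 1.61 Å long (bond order 0.94), O7-C9 is 1.54 Å long (0.90). From the point at 97% of that stretch the energy has 9.3 kcal/mol yet to fall to the minimum at the product end of the path. The step comes out with a reaction energy of -20.4 kcal/mol between the minima at the two ends of the path, in electronic energy at B3LYP-D3(BJ)/def2-SVP in the gas phase.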